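Let us begin with what the forecaster could see: the structures, the bonds that change, the level and the medium, and no number of the calculation. We put the same drawing on the board: `C[C:2](C)=[S+:1][O-:5].CC[C:8]#[C:6]C>>CC[C:8]1=[C:6](C)[C:2](C)(C)[S:1][O:5]1`. As drawn, from left to right, this step is a 1,3-dipolar cycloaddition of a sulfine (a thiocarbonyl oxide) to an alkyne. Partner A is `C[C:2](C)=[S+:1][O-:5]`, which bears S1, C2 and O5, and partner B is `C[C:6]#[C:8]CC`, which bears C6 and C8.

Now we read the drawing. C2 carries two methyl groups and is doubly bonded to S1. S1 bears the positive formal charge and is joined to O5, which bears the negative one. In the other molecule C6 carries a methyl group, C8 carries an ethyl group, and a triple bond joins the two. C2-C6 and O5-C8 are the two new bonds, and the ring they close has five members: S1, C2, C6, C8 and O5. C2-S1 drops to a single bond, and the drawn product has a double bond between C6 and C8.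

From these structures the forecaster reasoned that a sulfine would be a weak dipole. It thought that the alkyne would bring no strong polarization, and it thought that the two methyl groups on C2 would add to the cost. It guessed a value for the barrier from these features. The forecaster expected the methyl groups to keep C2-C6 stretched at the transition state, and it expected O5-C8 to stand a little shorter than C2-C6. It concluded that the new bonds should lie about midway between contact and full length, and that the transition state should sit centrally along the path.

Now we turn to the calculation. The level is ωB97M-V/def2-TZVP//B3LYP-D3(BJ)/def2-SVP in the gas phase and the energies are given in electronic energy, unless something else is named; a barrier is counted from the separated molecules. The path runs in one stage. The drawn step, from end to end, comes to a reaction energy of -46.5 kcal/mol in electronic energy between the separate, relaxed molecules of the two sides at ωB97M-V/def2-TZVP//B3LYP-D3(BJ)/def2-SVP in the gas phase.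

How high is the saddle point? In the calculation, keeping the structures of the saddle point and of the minima on both sides as B3LYP-D3(BJ)/def2-SVP gave them, the barrier in electronic energy above the separated molecules in the gas phase is 15.8 kcal/mol at B3LYP-D3(BJ)/def2-SVP, 24.8 kcal/mol at B3LYP/6-31G(d), 15.2 kcal/mol at B3LYP-D3(BJ)/6-31G(d), 20.3 kcal/mol at M06-2X/6-311+G(d,p) and 25.5 kcal/mol at ωB97M-V/def2-TZVP. The blind forecast of 27.0 kcal/mol for the barrier in electronic energy above the separated molecules at ωB97M-V/def2-TZVP//B3LYP-D3(BJ)/def2-SVP in the gas phase lies 1.5 kcal/mol over the calculated value and counts as a hit.

Next come the two distances on the board. The optimised structure has C2-C6 at 2.27 Å at the transition state. The forecast of 2.25 Å for C2-C6 is 0.02 Å shorter than the calculated value and counts as a hit. For the other new bond, the saddle point shows O5-C8 at 2.14 Å. The forecast of 2.15 Å for O5-C8 is 0.01 Å longer than the calculated value and counts as a hit. On the product side we write down C2-C6 at 1.53 Å at the product end of the path and O5-C8 at 1.38 Å.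

Which pairing of frontier orbitals lies closer? The gap from the HOMO of partner A to the LUMO of partner B at B3LYP-D3(BJ)/def2-SVP, 7.6 eV, is larger than the gap from the HOMO of partner B to the LUMO of partner A at B3LYP-D3(BJ)/def2-SVP, 5.0 eV. One convention comes in before we read the atoms: charges are IAO charges and bond orders are Wiberg bond orders in the IAO basis, at B3LYP-D3(BJ)/def2-SVP. How much charge has crossed between the partners by the saddle point? Partner B has given up 0.06 e of charge at the transition state, and partner A has taken up 0.06 e of charge at the transition state. On the board we set -0.06 e on C8 at the reactant end of the path beside 0.04 e on C8 at the transition state. Below that we set -0.81 e on O5 at the reactant end of the path beside -0.72 e on O5 at the transition state.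

How far have the bonds come at the saddle point? For the two new ones the computed structure has C2-C6 with a bond order of 0.33 and O5-C8 with a bond order of 0.29. Among the bonds already present we find C2-S1 with a bond order of 1.29, C6-C8 with a bond order of 2.40 and S1-O5 with a bond order of 1.13. Put as progress, C2-C6 stands at 34% of its change in bond order, and O5-C8 stands at 28% of its change in bond order. On average the two forming bonds stand at 31% of their change in bond order. To this we add a synchronicity of 0.91 at the transition state. The blind forecast that the transition state would be central does not hold: this is an early transition state.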